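Start with what you can read off the drawings. Take the first ketene, `C[C:8](=[O:6])[C:3](C(F)F)=[C:5]=[O:9]`: C3 carries a difluoromethyl group and stands between the ketene carbon C5 and the ketone carbon C8, whose oxygen is O6. Now the second, `CC(=O)[C:3]([C:8](C)=[O:6])=[C:5]=[O:9]`: the same C3 carries an acetyl group in that place, beside the acetyl unit of C8 and O6. That is the one change. The partner stays `CS(=O)(=O)/[N:7]=[CH:1]/C`, with the imine carbon C1 and the nitrogen N7, which bears the methylsulfonyl group.

What has to happen? Read it as drawn: `C[C:8](=[O:6])[C:3](C(F)F)=[C:5]=[O:9].CS(=O)(=O)/[N:7]=[CH:1]/C>>CS(=O)(=O)[N:7]1[C:5](=[O:9])[C:3](C(F)F)=[C:8](C)[O:6][C@@H:1]1C`. The acetyl member runs the same way: `CC(=O)[C:3]([C:8](C)=[O:6])=[C:5]=[O:9].CS(=O)(=O)/[N:7]=[CH:1]/C>>CC(=O)[C:3]1=[C:8](C)[O:6][C@H:1](C)[N:7](S(C)(=O)=O)[C:5]1=[O:9]`. The product is a six-membered ring. O6-C1 and C5-N7 are the new bonds. C8-C3 rises to a double bond, while C3-C5, O6-C8 and C1-N7 each drop to a single bond. So the varied group sits on an atom that takes no new partner, right next to C5, which does.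

What would you expect from the structures alone? The forecaster reasoned that N7 would add first to C5 and that charge would then flow into C3, C8 and O6. It reasoned that the barrier would depend on how well the group on C3 could stabilise that charge. The forecaster expected the acetyl group to spread the charge through its own carbonyl. It expected the difluoromethyl group to withdraw electrons only through its carbon-fluorine bonds. The forecaster judged that the acetyl group would also stabilise the starting ketene, but that this would count for less. It concluded that the acetyl member should have the lower barrier, and it guessed a size for the gap.

What follows is electronic energy at ωB97M-V/def2-TZVP on geometries from B3LYP-D3(BJ)/def2-SVP in the gas phase wherever nothing else is named, with each barrier counted from the separated molecules. The blind forecast that the acetyl member would have the lower barrier does not hold: the barrier in electronic energy above the separated molecules at ωB97M-V/def2-TZVP//B3LYP-D3(BJ)/def2-SVP in the gas phase for the acetyl member, 6.1 kcal/mol, is higher than that for the difluoromethyl member, 3.8 kcal/mol. As for the size of the gap, the blind forecast of 2.0 kcal/mol for the gap by which the acetyl member would lie below the other, both barriers taken in electronic energy above the separated molecules at ωB97M-V/def2-TZVP//B3LYP-D3(BJ)/def2-SVP in the gas phase, came out 4.3 kcal/mol too large. Set the two members side by side: the barrier in electronic energy above the separated molecules at ωB97M-V/def2-TZVP//B3LYP-D3(BJ)/def2-SVP in the gas phase of the acetyl member lies 2.3 kcal/mol above that of the difluoromethyl member.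

What do the two transition states look like? One definition comes in here: by bond order is meant the Wiberg bond order in the IAO basis, by charge the IAO charge, at B3LYP-D3(BJ)/def2-SVP. Begin at C5, the neighbour of C3, where the calculation has C5-N7 measuring 2.04 Å at the transition state of the difluoromethyl member, beside C5-N7 measuring 2.07 Å at the transition state of the acetyl member. Now take O6-C1, the second new bond. O6-C1 at the transition state of the difluoromethyl member, 2.76 Å, is longer than that bond at the transition state of the acetyl member, 2.37 Å.

How far has each bond come? C5-N7 is further along than O6-C1 at the transition state of the difluoromethyl member, and at the transition state of the acetyl member, O6-C1 is less advanced than C5-N7. Along the path as a whole, the transition state is early in both members.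

Next, look at the charges on N7 and O6. The charge on N7 at the transition state of the acetyl member, -0.48 e, is more negative than that at the transition state of the difluoromethyl member, -0.42 e, and the charge on O6 at the transition state of the acetyl member, -0.44 e, is more positive than that at the transition state of the difluoromethyl member, -0.47 e. At the carbon ends of the two new bonds, the two members are about the same in the charge on C5 and the charge on C1, all at the transition state.

Where does the step end? The reaction energy in electronic energy between the separate, relaxed molecules of the two sides at ωB97M-V/def2-TZVP//B3LYP-D3(BJ)/def2-SVP in the gas phase for the difluoromethyl member, -36.0 kcal/mol, is lower than that for the acetyl member, -31.9 kcal/mol.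

Does the O6-C1 distance at the transition state go along with the barrier here?

In this pair the lower barrier in electronic energy above the separated molecules at ωB97M-V/def2-TZVP//B3LYP-D3(BJ)/def2-SVP in the gas phase goes with the longer O6-C1 distance at the transition state.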